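Notes to self on the ring opening of `N[c:1]1[cH:2][o:3][c:6](=O)[nH:9]1`. Bonds to keep straight: C6-H9 forms, N9-H9 breaks, O3-C6 breaks. With labels the step is `N[c:1]1[cH:2][o:3][c:6](=O)[nH:9]1>>N/[C:1]([CH:2]=[O:3])=[N:9]/[CH:6]=O`.

Reading the drawing: the reactant is a five-membered ring. H9 starts on N9, and N9 is bonded to both C1 and C6. O3 links C2 to C6. H9 moves from N9 to its neighbour C6, and in the same step C6 lets go of O3, so the ring opens. In the product `N/[C:1]([CH:2]=[O:3])=[N:9]/[CH:6]=O`, C6 is a formyl carbon hanging on N9, and C2 with O3 is an aldehyde group. The amino group on C1 and the carbonyl oxygen on C6 are spectators as drawn. At the saddle point the reacting atoms form a ring of six atoms.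

The saddle point and the minima on both sides of it were optimised at B3LYP-D3(BJ)/def2-SVP, and every other level here is a single point on those structures. Questions for these notes: how high is the barrier at each level, and how does the reaction energy come out at each?

Convention for the energies: what follows is electronic energy at B3LYP-D3(BJ)/def2-SVP in the gas phase wherever nothing else is named, with each barrier counted from the minimum at the reactant end of the path.

Barriers: keeping the structures of the saddle point and of the minima on both sides as B3LYP-D3(BJ)/def2-SVP gave them, the barrier in electronic energy above the minimum at the reactant end of the path in the gas phase is 75.2 kcal/mol at B3LYP-D3(BJ)/def2-SVP, 75.2 kcal/mol at B3LYP/def2-SVP, 79.6 kcal/mol at M06-2X/def2-TZVP and 77.8 kcal/mol at ωB97M-V/def2-TZVP.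

Reaction energies next. The geometry's own level has a reaction energy in electronic energy between the minima at the two ends of the path at B3LYP-D3(BJ)/def2-SVP in the gas phase that comes to 17.6 kcal/mol. Dropping the dispersion term leaves a reaction energy in electronic energy between the minima at the two ends of the path at B3LYP/def2-SVP//B3LYP-D3(BJ)/def2-SVP in the gas phase that comes to 17.7 kcal/mol. Then comes a reaction energy in electronic energy between the minima at the two ends of the path at M06-2X/def2-TZVP//B3LYP-D3(BJ)/def2-SVP in the gas phase that comes to 21.4 kcal/mol. The fourth entry is a reaction energy in electronic energy between the minima at the two ends of the path at ωB97M-V/def2-TZVP//B3LYP-D3(BJ)/def2-SVP in the gas phase that comes to 19.8 kcal/mol.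

Now the shifts of the barrier against the geometry's own level, same order. In electronic energy in the gas phase, the change from B3LYP-D3(BJ)/def2-SVP to B3LYP/def2-SVP//B3LYP-D3(BJ)/def2-SVP moves the barrier, counted from the minimum at the reactant end of the path, by 0.0 kcal/mol, which counts as about the same. In electronic energy in the gas phase, the change from B3LYP-D3(BJ)/def2-SVP to M06-2X/def2-TZVP//B3LYP-D3(BJ)/def2-SVP raises the barrier, counted from the minimum at the reactant end of the path, by 4.4 kcal/mol. In electronic energy in the gas phase, the change from B3LYP-D3(BJ)/def2-SVP to ωB97M-V/def2-TZVP//B3LYP-D3(BJ)/def2-SVP raises the barrier, counted from the minimum at the reactant end of the path, by 2.5 kcal/mol.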